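The 3-chlorophenyl member: `Clc1cccc([C@H:7]2[CH:6]=[CH:9][O:4]2)c1>>Clc1cccc(/[CH:7]=[CH:6]/[CH:9]=[O:4])c1`

The trimethylsilyl member: `C[Si](C)(C)[C@H:7]1[CH:6]=[CH:9][O:4]1>>C[Si](C)(C)/[CH:7]=[CH:6]/[CH:9]=[O:4]`

As drawn, from left to right, either reaction is a four-electron ring opening of a 2H-oxete.

Same in both: the reactant is a four-membered ring of one oxygen and three carbons, with one double bond in the ring. Going round the ring: O4, C7, C6, C9, then back to O4, with the double bond between C6 and C9. The bond that breaks as drawn is O4-C7, and that opens the ring. No new bond forms between atoms that were apart. In the drawing, O4-C9 rises to a double bond, C6-C7 rises to a double bond, and C9-C6 drops to a single bond.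

C7 is a stereocentre in the reactant and carries one hydrogen plus the group that varies. That group is the one change between the members, and it sits directly on C7, an end of the breaking bond. In the 3-chlorophenyl member it is a benzene ring with chlorine meta to the point of attachment. In the trimethylsilyl member it is a silicon atom bearing three methyl groups, bonded to C7 through silicon.

Each product is an open-chain aldehyde, its carbonyl made of C9 and O4, its alkene drawn trans, and the varied group still on C7.

For either member a barrier is the height above the reactant at its lowest located minimum; which barrier is the lower is said only for gaps over 1.0 kcal/mol; the barriers are given at B3LYP-D3(BJ)/def2-SVP, in the gas phase, all of them; one set of geometries, from B3LYP-D3(BJ)/def2-SVP, serves both kinds of energy, and the harmonic frequencies come from there too; the free energies are for 298.15 K, each molecule taken as an ideal gas at 1 atm.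

In electronic energy one finds a barrier of 17.1 kcal/mol for the 3-chlorophenyl member and of 25.4 kcal/mol for the trimethylsilyl member: the 3-chlorophenyl member has the lower barrier, by 8.3 kcal/mol.

In free energy the calculation gives 16.4 kcal/mol for the 3-chlorophenyl member and 23.1 kcal/mol for the trimethylsilyl member: the two lie 6.7 kcal/mol apart, and the 3-chlorophenyl member has the lower barrier.

From electronic energy to free energy the 3-chlorophenyl member's barrier moves by -0.7 kcal/mol and the trimethylsilyl member's by -2.3 kcal/mol: the gap (the trimethylsilyl member's barrier less the 3-chlorophenyl member's) goes from +8.3 kcal/mol to +6.7 kcal/mol and so moves by 1.6 kcal/mol.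

Among 368 counted pairs that 264 reactions of the class form, a single barrier moves by a median of 1.9 kcal/mol, the gap of a pair by a median of 0.4 kcal/mol, signs left aside; eight of ten gaps stay within 1.0 kcal/mol; of the 296 pairs whose gap is called in electronic energy, the order in free energy is the same in 282, the reverse in none and too close to call in 14; this pair is one of those counted.

With a further pair of the class in view, the estimate of the gap in free energy is the gap in electronic energy, to within 1.0 kcal/mol in eight cases of ten; a barrier by itself moves by 1.9 kcal/mol in the median, at least twice as far as a gap (0.4 kcal/mol); none of these numbers says how accurate the harmonic treatment is.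

Worked on this pair: a move of 1.6 kcal/mol, beyond the allowance of 1.0 kcal/mol; the order of the two holds, with the 3-chlorophenyl member the lower in electronic energy as in free energy.

How often such an estimate holds was counted on some computed cases of the class; for further cases it may hold less often.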